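Which groups sit on the reacting atoms in `Fc1cccc([C:1]([CH:6]=[C:3]=[O:2])=[O:5])c1.C1C[C:9](=[O:7])C1>>Fc1cccc([C:1]2=[CH:6][C:3](=[O:2])[O:7][C:9]3(CCC3)[O:5]2)c1`? As drawn, from left to right, this step is a [4+2] cycloaddition of an alpha-oxoketene with a carbonyl compound to a 1,3-dioxin-4-one.

What does the oxoketene `[O:2]=[C:3]=[CH:6][C:1](=[O:5])c1cccc(F)c1` carry? C1 is a ketone carbon. It bears O5 by a double bond, an aryl ring with fluorine in the meta position, and C6. C6 bears one hydrogen and is joined by a double bond to C3. C3 is the ketene carbon, and it bears O2 by a double bond. The chain O5, C1, C6, C3 therefore links a ketone oxygen to a ketene carbon.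

What does the partner bring? `[O:7]=[C:9]1CCC1` is cyclobutanone, a four-membered ring of carbon atoms with one carbonyl group. Its carbonyl carbon C9 bears O7 by a double bond and is flanked by two ring methylene groups.

Which atoms of the two molecules meet? The ketone oxygen O5 meets the carbonyl carbon C9, and the carbonyl oxygen O7 meets the ketene carbon C3. Two bonds form: O5-C9 and C3-O7.

Which bonds of the old skeleton change? C9-O7 drops to a single bond. O5-C1 drops to a single bond, C6-C3 drops to a single bond, and C1-C6 rises to a double bond.

What is new in `[O:2]=[C:3]1[CH:6]=[C:1](c2cccc(F)c2)[O:5][C:9]2(CCC2)[O:7]1`? A six-membered ring of C1, C6, C3, O7, C9 and O5 has appeared, with the new double bond C1-C6 inside it. C1 bears the aryl ring and O5, C3 bears O2 and O7, and C9 bears O5 and O7 as the spiro centre shared with the four-membered ring.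

On geometries from B3LYP-D3(BJ)/def2-SVP throughout: electronic energies in the gas phase, with barriers from the complex of the two partners. From the separated molecules this step's barrier at M06-2X/def2-TZVP reads 3.4 kcal/mol; they first bind to a complex 7.2 kcal/mol below them, and from that complex the barriers here are counted.

The barrier of this step: 10.6 kcal/mol at M06-2X/def2-TZVP; 9.6 kcal/mol at ωB97M-V/def2-TZVP; the move, -1.0 kcal/mol. Its class, 248 steps computed alike, has a median of -1.1 kcal/mol for that change, with eight of ten from -1.5 kcal/mol to -0.7 kcal/mol: this step lies inside that span. The barrier at M06-2X/def2-TZVP with the class's median added came within 0.4 kcal/mol of the barrier at ωB97M-V/def2-TZVP in eight of ten or more of these steps: allow for as much on a next step of the class. This step's own sum, 9.5 kcal/mol, misses its barrier at ωB97M-V/def2-TZVP by 0.1 kcal/mol: within the allowance; without the median added the miss is 1.0 kcal/mol; this step is itself among the 248 steps counted.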